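`Fc1ccc[c:2](F)[c:3]1[NH:5][C:1]([c:7]1ccc(-c2cc(Cl)ccc2Cl)[o:6]1)=[O:8]`

The carbonyl carbon C1 carries O8 and the furan carbon C7, while the nitrogen N5 carries H5 and the ring carbon C3 of a difluorophenyl group, with a fluorine on each carbon flanking C3. The furan oxygen O6 is bonded to C7, and the far end of the furan bears a dichlorophenyl ring. The molecule is drawn here: `Fc1ccc[c:2](F)[c:3]1[NH:5][C:1]([c:7]1ccc(-c2cc(Cl)ccc2Cl)[o:6]1)=[O:8]` The moving part is C1-N5, the link between the carbonyl carbon and the nitrogen. No bond forms or breaks: this is a turn around the bond from carbon to nitrogen in an N-aryl amide. The side of O8 is held by C3 at the outset and by H5 at the finish. Both geometries and energies were obtained with OrbMol v2, a neural network potential.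

A blind forecast came first, made with the kind of step, the drawing and a short note on the start, and no number. It took the start for the usual secondary amide arrangement, with H5 pointing toward the furan, near O6 and an ortho fluorine, which offered a mild electrostatic contact and little crowding. At the end it pictured H5 beside O8 and the difluorophenyl ring pushed against the furan, the clash softened by the fluorines, which kept that ring twisted out of the amide plane; with the contact between H5 and O6 lost and the carbonyl and nitrogen-hydrogen dipoles less well aligned, it judged the end clearly higher. The barrier, it reasoned, required breaking the conjugation between the nitrogen lone pair and the carbonyl. It judged that price cheaper here than in a simple secondary amide, as the furan already fed the carbonyl and the electron-poor fluorinated aryl made N5 a weaker donor, and strain relieved at the perpendicular geometry helped a little. At the saddle point it expected C1-N5 to lose its partial double bond character and N5 to pyramidalize, stretching the bond.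

Counting starts at the first minimum, with gas-phase electronic energy. The computation yields a barrier of 14.2 kcal/mol. The path began from one starting conformer. The guess for the barrier, 16.5 kcal/mol, lay 2.3 kcal/mol too high. The second minimum sits 2.0 kcal/mol above the first, which leaves a return barrier of 12.2 kcal/mol. For end minus start the forecast was 5.0 kcal/mol, 3.0 kcal/mol too high.

The geometry begins with the axis itself. At the outset C1-N5 is 1.37 Å, at the top 1.45 Å, at the finish 1.37 Å. The guess for the axis at the transition state, 1.43 Å, ended up 0.02 Å too short. OrbMol v2 approximates ωB97M-V/def2-TZVPD. Two torsion angles track the turn. At the outset the dihedral angle O8-C1-N5-H5 is about 165°, at the top 61°, at the finish about 5°. The torsion angle O8-C1-N5-C3 reads -66° at the top, against about 5° at the outset and about -170° at the finish. At the top C3 and H5 straddle the carbonyl plane and lean toward O8. The atoms around the nitrogen give the next reading. At the top the sum of the three bond angles at N5 comes to about 340°; it is 357° at the outset and 360° at the finish. The link to the furan takes part as well. C1-C7 goes from 1.48 Å at the outset to 1.46 Å at the top and to 1.48 Å at the finish. Contact with the furan oxygen is read from H5. At the top H5···O6 comes to 3.4 Å; it is 2.2 Å at the outset and 3.8 Å at the finish. The difluorophenyl ring carries its own angle about the neighbouring bond. N5-C3 turns as well on the way: at the outset the departure from flat about N5-C3 is about 60°, at the top about 45°, at the finish about 55°. Just one of the two paths over the top was followed.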